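How high is the barrier of this ring closure in two kinds of calculation, and what do I allow for on a next step of its class?

The groups on and next to the reacting atoms can be read straight off the drawing: `C/[N:5]=[C:7](\C)[CH-:1][N+:4]#[C:8]C1OCCO1>>C[n:5]1[c:7](C)[cH:1][n:4][c:8]1C1OCCO1`. As drawn, from left to right, this step is a ring closure of a C-imidoyl nitrile ylide to an imidazole.

Take the reactant along its chain. At one end stands C8, which has no hydrogen and carries a dioxolane ring, joined through the ring carbon that lies between the two oxygens. C8 is bound to N4 by a triple bond, and N4 carries the formal positive charge. N4 is bound to C1, which has one hydrogen and the formal negative charge. C1 is joined by a single bond to C7. C7 bears a methyl group and is joined by a double bond to N5, the other end of the chain, and N5 bears a methyl group of its own. The molecule is neutral overall, with its two formal charges on neighbouring atoms.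

The step joins the two ends of this chain: the C8-N5 bond forms and closes the ring. No other bond is drawn as made or lost: every hydrogen stays on its atom and no group leaves. The other bonds that change do so in their order. Written with localised bonds, C1-C7 rises to a double bond, C7-N5 drops to a single bond, and C8-N4 goes from a triple bond to a double bond. In the product, `C[c:7]1[cH:1][n:4][c:8](C2OCCO2)[n:5]1C`, the new imidazole ring holds no formal charge, and N5 is now bound to three carbons: its methyl carbon, C7 and C8.

Counted from the reactant at its lowest located minimum: electronic energies, gas phase, geometries from B3LYP-D3(BJ)/def2-SVP throughout. The barrier of this step: 2.8 kcal/mol at B3LYP/def2-SVP; 4.2 kcal/mol at B3LYP-D3(BJ)/def2-SVP; the move, +1.4 kcal/mol. Among the 42 steps of its class computed alike the median move is -0.9 kcal/mol; between -1.2 kcal/mol and 0.0 kcal/mol lie eight of ten: this step lies over the upper end of that span. What to allow for on a next step of this class computed alike: 0.9 kcal/mol around the barrier at B3LYP/def2-SVP with the class's median added, as in eight of ten or more of these steps. This step's own sum, 1.9 kcal/mol, misses its barrier at B3LYP-D3(BJ)/def2-SVP by 2.3 kcal/mol: more than the allowance; taken as it is, the barrier at B3LYP/def2-SVP misses that at B3LYP-D3(BJ)/def2-SVP by 1.4 kcal/mol; this step is itself among the 42 steps counted.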